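At the reactant end of the path, before any bond has started to change, there are two separate molecules and nothing joins them yet. The reaction as drawn is `C[C:2](=[O:9])[C:6](c1ccncc1)=[C:7]=[O:8].C[C:5](C(F)(F)F)=[O:4]>>C[C:2]1=[C:6](c2ccncc2)[C:7](=[O:8])[O:4][C@@:5](C)(C(F)(F)F)[O:9]1`. The step drawn here, read from left to right, is a [4+2] cycloaddition of an alpha-oxoketene with a carbonyl compound to a 1,3-dioxin-4-one.

I read the left-hand molecule, `C[C:2](=[O:9])[C:6](=[C:7]=[O:8])c1ccncc1`, atom by atom, as I read any substrate. A methyl group sits on C2, and C2 carries the ketone oxygen O9. C2 is bonded to C6. C6 holds a pyridine ring, joined through the carbon opposite the ring nitrogen, and C6 is double-bonded to C7. C7 is the ketene carbon, with O8 as its double-bonded oxygen and no other substituent. The four atoms O9, C2, C6 and C7 make one unbroken chain, and its two ends are O9 and C7.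

The right-hand molecule, `C[C:5](=[O:4])C(F)(F)F`, is a ketone. Its carbonyl carbon C5 carries a methyl group and a trifluoromethyl group, and its oxygen O4 is double-bonded to C5. None of C2, C6, C7 or C5 bears a hydrogen.

Two bonds form between the molecules. O9-C5 is a new bond, from the ketone oxygen of the ketene molecule to the carbonyl carbon of its partner. C7-O4 is a new bond, from the ketene carbon to the partner's oxygen. Nothing breaks outright as drawn, and the rest is a shift of double bonds. O9-C2 drops to a single bond, C6-C7 drops to a single bond, and C5-O4 drops to a single bond. C2-C6 rises to a double bond. C7-O8 is drawn double on both sides.

The product `C[C:2]1=[C:6](c2ccncc2)[C:7](=[O:8])[O:4][C@@:5](C)(C(F)(F)F)[O:9]1` is a six-membered ring with two ring oxygens. Going round it, the atoms are C2, C6, C7, O4, C5, O9 and back to C2. The one carbon-carbon double bond in the ring is C2-C6, with a methyl group at one end and the pyridine ring at the other. C7 keeps O8, which stands outside the ring. C5 holds four different groups: methyl, trifluoromethyl, O4 and O9.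

Energies are electronic, at B3LYP-D3(BJ)/def2-SVP in the gas phase, counted from the complex of the two partners; how far a bond has come means the share made of its change in Wiberg bond order between the path's two ends. The step has a barrier of 11.1 kcal/mol and a reaction energy of -22.9 kcal/mol. At the saddle point O9-C5 measures 2.10 Å (bond order 0.20) and C7-O4 measures 2.08 Å (bond order 0.21). On the mean the two forming bonds have come 21% of their way at the saddle point; the 91 steps of its class computed alike show a median of 24%, eight of ten between 21% and 31%: this step lies at the lower edge of that span, within a point of its end. Up to a reaction energy of -23.1 kcal/mol, their median, these steps make up the more downhill half, with saddle points at a median of 23%; the other half at 27%: in this class the bonds have come less far at the saddle points of the more downhill steps; this step is of the less downhill half. Beside two other classes computed alike, from the most downhill on, each with its median reaction energy and the median of how far the bonds have come at its saddle points: 298 steps of the kind a 1,3-dipolar cycloaddition of an azimine to an alkyne: -50.3 kcal/mol, 30%; this step's own class, 91 steps: -23.1 kcal/mol, 24%; 528 steps of the kind a [1,5]-sigmatropic hydrogen shift: -3.2 kcal/mol, 49%. On a next step of this step's class allow for 7 points to either side of the class's median: eight of ten or more of its steps lie within that; less far the more downhill that next step is.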